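Start with the groups at the reacting atoms, in the reaction as drawn: `C[N+:2](C)([O-:1])[CH2:9]/[CH:5]=[CH:3]/C(F)(F)F>>C[N:2](C)[O:1][C@@H:3](C(F)(F)F)[CH:5]=[CH2:9]`. As drawn, from left to right, this step is a [2,3]-Meisenheimer rearrangement of an allylic amine oxide.

In the reactant, N2 carries the formal positive charge and has four neighbours: two methyl groups, O1 with the formal negative charge, and the methylene carbon C9. C9 is joined to C5, and C5 is double-bonded to C3. C3 bears the trifluoromethyl group and one hydrogen, and C5 bears one hydrogen. O1 and C3 stand at the two ends of the chain O1, N2, C9, C5, C3.

C3-O1 forms and C9-N2 breaks in the same step. C5-C9 rises to a double bond, and C3-C5 drops to a single bond. In the product, C9 is a terminal methylene carbon of a new vinyl group, and C3 is a stereocentre bearing O1, the trifluoromethyl group, one hydrogen and C5. N2 and O1 are now formally neutral, with O1 linking N2 to C3.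

The geometries come from B3LYP-D3(BJ)/def2-SVP; the barriers, electronic energies in the gas phase, count from the reactant at its lowest located minimum. 9.8 kcal/mol at B3LYP-D3(BJ)/def2-SVP, 20.3 kcal/mol at ωB97M-V/def2-TZVP: this step's barrier moves by +10.5 kcal/mol between the two. Eight of ten of the 91 steps of its class computed alike show a move between +8.9 kcal/mol and +11.9 kcal/mol, with a median of +10.7 kcal/mol: this step lies inside that span. For a next step of this class computed alike, add the class's median to its barrier at B3LYP-D3(BJ)/def2-SVP and allow 1.8 kcal/mol either way for the barrier at ωB97M-V/def2-TZVP: the sum lay that near in eight of ten or more of the steps counted. This step's own barriers, 9.8 kcal/mol at B3LYP-D3(BJ)/def2-SVP and 20.3 kcal/mol at ωB97M-V/def2-TZVP, differ by 10.5 kcal/mol; the sum comes to 20.5 kcal/mol with the median, 0.2 kcal/mol away: within the allowance. None of the 91 steps counted is this step.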